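The bonds to be made and broken are read from the drawn reaction, `Clc1ccc([C:6]#[N+:8][CH-:5][C:7]2=[C:2]([CH3:9])CCC2)cc1>>Clc1ccc(/[CH:6]=[N:8]/[CH:5]=[C:7]2/CCC[C:2]2=[CH2:9])cc1`: H9-C6 is made and H9-C9 is broken. The step drawn here, read from left to right, is a [1,6] shift of hydrogen from a methyl group, cis to the dipole on the far carbon of the vinyl group, to the nitrile carbon of a C-vinyl nitrile ylide, giving a 2-azatriene. The reactant has a chain of three heavy atoms, C6, N8 and C5, with a formal positive charge on N8 and a formal negative charge on C5. C6 is joined to N8 by a triple bond as drawn, and it carries a para-chlorophenyl group and no hydrogen. C5 carries one hydrogen and is bonded to C7. C7 belongs to a five-membered carbocycle, where the ring's double bond joins it to C2. C2 bears the methyl group C9, whose three hydrogens include H9, and three methylene carbons link C2 back to C7. The atoms C9, C2, C7, C5, N8 and C6 lie in sequence, with the carbon that gives up H9 at one end of the chain and the carbon that takes it at the other. H9 passes from C9 to C6. In the product, C6 bears the former H9 beside the aryl group and is joined to N8 by a double bond, and C9 has two hydrogens. N8 and C5 carry no formal charge there. C9-C2 rises to a double bond outside the ring, C2-C7 drops to a single bond, and C7-C5 rises to a double bond, also outside the ring. Every barrier here is an electronic energy at B3LYP-D3(BJ)/def2-SVP; as its zero a barrier has the reactant at its lowest located minimum; the structures are the gas-phase ones throughout, and a solvent model is laid on them in single-point calculations. This step's barrier is 14.6 kcal/mol in the gas phase and 15.7 kcal/mol in a conductor-like polarizable continuum model of acetonitrile: a change of +1.1 kcal/mol. In the class as counted, 166 steps, this change of medium moves the barrier by +1.2 kcal/mol in the median; +0.8 kcal/mol to +1.5 kcal/mol covers eight of ten steps; this step belongs to those counted and lies within that span. Where a further step of this class comes in, add 1.2 kcal/mol to the value in the gas phase, and the result estimates that step's barrier in the conductor-like model of acetonitrile, the margin being 0.4 kcal/mol, the span's greatest distance from the median; the margin is on the shift alone, not on how true the continuum model is. This step's barrier by the rule is 14.6 kcal/mol plus 1.2 kcal/mol, which is 15.8 kcal/mol; the calculation in the conductor-like model of acetonitrile gives 15.7 kcal/mol; the gap, 0.1 kcal/mol, lies inside the margin; with nothing added the gap would be 1.1 kcal/mol.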